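Start with what you can read off the drawing, `COC(=O)O[C:2]1=[CH:5][CH:4]=[CH:9][C@:8]1(C)[C:1](=O)OC`. The ring has five atoms: C2, C5, C4, C9 and C8. C8 is the one saturated ring carbon, and it carries a methyl group and an ester group, attached through the ester carbon C1. Its two ring neighbours are C2 and C9. What sits on them? C9 carries a hydrogen. C2 carries an oxygen, and that oxygen belongs to a carbonate group. A double bond joins C2 to C5, another joins C4 to C9, and C5 and C4 each carry a hydrogen.

What can the ester do? It can leave C8 for a ring neighbour, and you have two neighbours to choose from. C1-C8 breaks on both branches of this fork.

One branch is the shift away from the group: C1-C9 forms. You can write that step as `COC(=O)O[C:2]1=[CH:5][CH:4]=[CH:9][C@:8]1(C)[C:1](=O)OC>>COC(=O)O[C:2]1=[C:8](C)[C@@H:9]([C:1](=O)OC)[CH:4]=[CH:5]1`. Around the ring, C8-C2 rises to a double bond, C4-C5 rises to a double bond, C9-C4 drops to a single bond and C5-C2 drops to a single bond.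

The other branch is the shift onto the substituted carbon: C1-C2 forms. That step reads `COC(=O)O[C:2]1=[CH:5][CH:4]=[CH:9][C@:8]1(C)[C:1](=O)OC>>COC(=O)O[C@@:2]1([C:1](=O)OC)[CH:5]=[CH:4][CH:9]=[C:8]1C`. Here C8-C9 rises to a double bond, C5-C4 rises to a double bond, C2-C5 drops to a single bond and C4-C9 drops to a single bond. C2 then holds the oxygen and the ester on one saturated ring carbon.

What would the structures alone lead you to think? The forecaster argued that the path onto C2 would have to bring the ester to a carbon already holding the carbonate group. That carbon would end up with oxygen, ester and two ring bonds, whereas C9 would offer an open site bearing hydrogen. The forecaster reasoned as well that the oxygen lone pair would be conjugated with the diene in the reactant and in the product of the shift away from the group. Moving the ester onto C2 would pull that oxygen onto a saturated carbon, and the loss should already appear at the transition state. Donation from the oxygen could help, but the forecaster judged that it would be too weak to outweigh these two penalties. The forecaster expected that the shift away from the group would have the lower barrier, and it guessed how wide the gap would be.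

A word on the energies: energies are given in electronic energy at ωB97M-V/def2-TZVP//B3LYP-D3(BJ)/def2-SVP in the gas phase, unless something else is named, and a barrier is counted from the reactant at its lowest located minimum. Take the order of the two paths: the blind forecast that the shift away from the group path would have the lower barrier holds: the barrier in electronic energy above the reactant at its lowest located minimum at ωB97M-V/def2-TZVP//B3LYP-D3(BJ)/def2-SVP in the gas phase on the shift onto the substituted carbon path, 33.0 kcal/mol, is higher than that on the shift away from the group path, 31.6 kcal/mol. Now the size of the gap. The blind forecast of 3.0 kcal/mol for the gap by which the shift away from the group path would lie below the other, both barriers taken in electronic energy above the reactant at its lowest located minimum at ωB97M-V/def2-TZVP//B3LYP-D3(BJ)/def2-SVP in the gas phase, came out 1.6 kcal/mol too large, which counts as a hit. The shift away from the group path is favoured over the shift onto the substituted carbon path, of the paths computed, and the barrier in electronic energy above the reactant at its lowest located minimum at ωB97M-V/def2-TZVP//B3LYP-D3(BJ)/def2-SVP in the gas phase of the shift onto the substituted carbon path lies 1.4 kcal/mol above that of the shift away from the group path.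

Now look inside the two transition states, with one convention in hand: charges are IAO charges and bond orders are Wiberg bond orders in the IAO basis, at B3LYP-D3(BJ)/def2-SVP. Where do they stand on the path? The transition state is central in both paths. How far have the changing bonds come? The two paths are about the same in the mean share of their change in bond order that the two forming and breaking bonds have made and the charge on C8, all at the transition state.

That leaves the quantities that differ, and the synchronicity comes next. The synchronicity at the transition state of the shift onto the substituted carbon path, 0.84, is smaller than that at the transition state of the shift away from the group path, 0.91.

Then the charges. Look at C1, the carbon that travels, and at the carbon that receives it. The calculation places 0.52 e on C1 at the transition state of the shift away from the group path and -0.15 e on C9. The rival path carries 0.50 e on C1 at the transition state of the shift onto the substituted carbon path and 0.18 e on C2.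

What about the two products? The reaction energy in electronic energy between the separate, relaxed molecules of the two sides at ωB97M-V/def2-TZVP//B3LYP-D3(BJ)/def2-SVP in the gas phase on the shift away from the group path, -2.9 kcal/mol, is lower than that on the shift onto the substituted carbon path, -0.1 kcal/mol.

Finally, set the two barriers side by side once again. The barrier in electronic energy above the reactant at its lowest located minimum at B3LYP-D3(BJ)/def2-SVP in the gas phase on the shift away from the group path, 29.3 kcal/mol, and that on the shift onto the substituted carbon path, 30.2 kcal/mol, are about the same.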